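The question is what happens to the barrier and the transition state of a ring closure between a diene and an aldehyde when the fluoro group on the aldehyde is exchanged for an ethoxy group.

The fluoro member is drawn as `C[C:1](=[CH2:3])[C:5](F)=[CH2:8].FC[CH:6]=[O:2]>>C[C:1]1=[C:5](F)[CH2:8][O:2][C@H:6](CF)[CH2:3]1`. The diene `[CH2:3]=[C:1](C)[C:5](=[CH2:8])F` has a methyl group on C1 and a fluorine on C5, and its two methylene ends are C3 and C8. The aldehyde `[O:2]=[CH:6]CF` has a fluoromethyl group on its carbonyl carbon C6, and the aldehyde `CCOC[CH:6]=[O:2]` of the ethoxy member has an ethoxymethyl group there. The diene is the same in both members. The exchanged group sits on the carbon next to C6, an atom that gains a bond. C3-C6 and C8-O2 form, C1-C5 rises to a double bond, and C3-C1, C5-C8 and C6-O2 drop to single bonds.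

The forecaster reasoned that fluorine on that carbon would pull electron density away from the carbonyl. It expected an ethoxy group in the same place to withdraw less strongly. The forecaster concluded that the fluoromethyl aldehyde should be the more activated partner. The forecaster expected the fluoro member to have the lower barrier, and it also guessed how wide the gap would be.

Unless something else is named, an energy here is an electronic energy at ωB97M-V/def2-TZVP on geometries from B3LYP-D3(BJ)/def2-SVP in the gas phase and a barrier is counted from the separated molecules. On the order of the two barriers, the blind forecast that the fluoro member would have the lower barrier holds: the barrier in electronic energy above the separated molecules at ωB97M-V/def2-TZVP//B3LYP-D3(BJ)/def2-SVP in the gas phase for the fluoro member, 23.9 kcal/mol, is lower than that for the ethoxy member, 25.2 kcal/mol. The blind forecast of 1.5 kcal/mol for the gap by which the fluoro member would lie below the other, both barriers taken in electronic energy above the separated molecules at ωB97M-V/def2-TZVP//B3LYP-D3(BJ)/def2-SVP in the gas phase, came out 0.2 kcal/mol too large, which counts as a hit. In the calculation, the barrier in electronic energy above the separated molecules at ωB97M-V/def2-TZVP//B3LYP-D3(BJ)/def2-SVP in the gas phase of the ethoxy member lies 1.3 kcal/mol above that of the fluoro member.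

Now the transition states. In each member the reacting atoms form a ring of six atoms, and the shape is endo. The exchanged group stands next to C6. The bond to ask about is C3-C6, then C8-O2. By bond order is meant the Wiberg bond order in the IAO basis, by charge the IAO charge, at B3LYP-D3(BJ)/def2-SVP. Within each member, at the transition state of the fluoro member, C8-O2 is less advanced than C3-C6, and at the transition state of the ethoxy member, C3-C6 is further along than C8-O2. Setting the members side by side atom by atom, the two members are about the same in the share of its change in bond order that C3-C6 has made, the share of its change in bond order that C8-O2 has made, the charge on C3, the charge on C8, the charge on C6 and the charge on O2, all at the transition state. As for the place on the path, the transition state is central in both members.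

The step ends in the ring `CC1=C(F)CO[C@H](CF)C1` for the fluoro member and in `CCOC[C@H]1CC(C)=C(F)CO1` for the ethoxy member. For these two ends, the reaction energy in electronic energy between the separate, relaxed molecules of the two sides at ωB97M-V/def2-TZVP//B3LYP-D3(BJ)/def2-SVP in the gas phase for the ethoxy member, -26.8 kcal/mol, is higher than that for the fluoro member, -29.1 kcal/mol. Finally, for the level that supplied the geometries, the barrier in electronic energy above the separated molecules at B3LYP-D3(BJ)/def2-SVP in the gas phase for the fluoro member, 16.7 kcal/mol, is lower than that for the ethoxy member, 18.4 kcal/mol.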